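Which bonds move first, and how high is the climb, when `CC(C)(O)[CH:5]([OH:9])[C:4](O)=[O:2]>>CC(C)(O)[C:5](=[O:9])[CH:4](O)[OH:2]` runs as a single step?

Let us go slowly and start with what is drawn. C5 carries H5 and the oxygen O9, and O9 bears H9. One neighbour of C5 is a carbon with two methyl groups and a hydroxyl group. The other neighbour is C4, the carbon of the carboxyl group, which bears a hydroxyl group and the doubly bonded O2. On the product side, C5 is doubly bonded to O9, while C4 carries the former H5 and two hydroxyl groups, one of them made of O2 and H9. So two bonds form, C4-H5 and O2-H9, and two break, C5-H5 and O9-H9. In the same step C5-O9 rises to a double bond and C4-O2 drops to a single bond.

What would one expect from the structures alone? The forecaster reasoned that both hydrogens would have to move inside one cyclic arrangement spanning C5 and C4. It expected H5 to travel from C5 to C4 as a hydride. It reasoned that this shift would be the hard part, so C5-H5 should stretch first and furthest. The forecaster thought that H9 would pass to O2 only after that, which would give two stages within a single barrier. The forecaster expected an uphill step, and it reasoned that the transition state should therefore be central. The forecaster judged that a hydride shift with no catalyst would be costly.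

Now let us put the calculation beside the structures. Along this path, energies are given in electronic energy at B3LYP-D3(BJ)/def2-SVP in the gas phase, unless something else is named, and a barrier is counted from the minimum at the reactant end of the path. Also, bond orders are Wiberg bond orders in the IAO basis.

Take O2-H9 and C5-H5 here: 4% into the stretch of the path in which the bonds change, the electronic energy at B3LYP-D3(BJ)/def2-SVP in the gas phase stands at 12.3 kcal/mol above the minimum at the reactant end of the path; C4-H5 is 1.97 Å long (bond order 0.02), O2-H9 is 1.64 Å long (0.11), C5-H5 is 1.12 Å long (0.87), O9-H9 is 0.98 Å long (0.74).

In what order do the bonds change? The blind forecast that C5-H5 would change before O2-H9 along the path does not hold: along the path O2-H9 changes before C5-H5. On the oxygen side, along the path O9-H9 and O2-H9 change together. C5-H5 is half changed at 57% of the stretch of the path in which the bonds change, and C4-H5 is half changed at 66% of that stretch.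

Does the path run in stages? The blind forecast that the path would run in two stages does not hold: along the path the bonds change in one stage.

Where does the transition state lie? The transition state comes at 58% of the stretch of the path in which the bonds change. There, take C4-H5 and O9-H9: 58% into the stretch of the path in which the bonds change, the electronic energy at B3LYP-D3(BJ)/def2-SVP in the gas phase stands at 56.4 kcal/mol above the minimum at the reactant end of the path; C4-H5 is 1.53 Å long (bond order 0.34), O2-H9 is 1.02 Å long (0.69), C5-H5 is 1.38 Å long (0.44), O9-H9 is 1.73 Å long (0.15). The blind forecast that the transition state would be central does not hold: judged by how far the bond changes have come at the transition state, 65% on average (under 40% early, over 60% late), the transition state is late; the per cent of the stretch says where it lies on the way, which is another measure.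

How high is the climb? The calculation gives a barrier of 57.7 kcal/mol in electronic energy above the minimum at the reactant end of the path at ωB97M-V/def2-TZVP//B3LYP-D3(BJ)/def2-SVP in the gas phase. Next to it stands a barrier of 56.4 kcal/mol in electronic energy above the minimum at the reactant end of the path at B3LYP-D3(BJ)/def2-SVP in the gas phase. The blind forecast of 45.0 kcal/mol for the barrier in electronic energy above the minimum at the reactant end of the path at B3LYP-D3(BJ)/def2-SVP in the gas phase lies 11.4 kcal/mol under the calculated value.

Then take C4-H5 and C5-H5 again: 99% into the stretch of the path in which the bonds change, the electronic energy at B3LYP-D3(BJ)/def2-SVP in the gas phase stands at 31.1 kcal/mol above the minimum at the reactant end of the path; C4-H5 is 1.15 Å long (bond order 0.82), O2-H9 is 0.98 Å long (0.78), C5-H5 is 1.85 Å long (0.05), O9-H9 is 1.88 Å long (0.07).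

The point at 99% of that stretch is not the path's end: its energy stands 13.1 kcal/mol above the minimum at the product end of the path. The step has a reaction energy in electronic energy between the minima at the two ends of the path at B3LYP-D3(BJ)/def2-SVP in the gas phase that comes to 18.0 kcal/mol.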